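Both paths start from the same two molecules and close the same size of ring, so the shared ground comes first. One partner is `[CH2:9]=[S+:7][O-:4]`: the methylene end C9 is double-bonded to S7, and O4 sits on S7, with a formal plus charge on sulfur and a formal minus charge on oxygen. The other partner is `c1cc(C[C:5]#[CH:6])co1`: a furan ring carries a methylene link to C5, and C5 is triple-bonded to the terminal carbon C6. In each path, C9 and O4 attach to the two ends of that triple bond, S7 stays between them, and a ring of five atoms closes from C5, C6, C9, S7 and O4. In each path, too, C9-S7 drops to a single bond, and the triple bond between C5 and C6 ends as a double bond.

A drawing settles those connections and nothing beyond them. What remains to be known is which end of the triple bond takes which atom. One route, the substituted carbon at oxygen path, is drawn as `[CH2:9]=[S+:7][O-:4].c1cc(C[C:5]#[CH:6])co1>>c1cc(C[C:5]2=[CH:6][CH2:9][S:7][O:4]2)co1`, and there C9-C6 and O4-C5 form. Its rival, the substituted carbon at carbon path, is drawn as `[CH2:9]=[S+:7][O-:4].c1cc(C[C:5]#[CH:6])co1>>c1cc(C[C:5]2=[CH:6][O:4][S:7][CH2:9]2)co1`, and there C9-C5 and O4-C6 form.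

Three questions stay open, and the structures answer none of them. Where do the atoms stand at each transition state? How high is each barrier? What sets the two transition states apart?

Geometry can be checked before any energy is trusted. The optimised saddle point of one route has lengths of 2.13 Å for C9-C6 and 2.35 Å for O4-C5 at the transition state of the substituted carbon at oxygen path. Its rival has lengths of 2.16 Å for C9-C5 and 2.21 Å for O4-C6 at the transition state of the substituted carbon at carbon path. Lengths are only positions of atoms, and comparing bonds needs a second measure: by bond order is meant the Wiberg bond order in the IAO basis, at B3LYP-D3(BJ)/def2-SVP. How much of the change have the new bonds made at each saddle point? In the calculation, the two forming bonds have made 29% of their change in bond order on average at the transition state of the substituted carbon at oxygen path. For the rival, the two forming bonds have made 32% of their change in bond order on average at the transition state of the substituted carbon at carbon path.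

Energies need a stated footing of their own, and it is this: the setting, unless another is named: electronic energy, ωB97M-V/def2-TZVP//B3LYP-D3(BJ)/def2-SVP, the gas phase, with a barrier measured from the separated molecules. How high, then, is each barrier? From the substituted carbon at carbon path to the substituted carbon at oxygen path the barrier in electronic energy above the separated molecules at ωB97M-V/def2-TZVP//B3LYP-D3(BJ)/def2-SVP in the gas phase goes down by 2.4 kcal/mol, from 22.3 kcal/mol to 19.9 kcal/mol. On that gap, the substituted carbon at oxygen path is favoured over the substituted carbon at carbon path, of the paths computed.

A careful reader now asks about the far end of each path. Do the two ring products differ in energy as well? The reaction energy in electronic energy between the separate, relaxed molecules of the two sides at ωB97M-V/def2-TZVP//B3LYP-D3(BJ)/def2-SVP in the gas phase on the substituted carbon at carbon path, -52.7 kcal/mol, is higher than that on the substituted carbon at oxygen path, -55.2 kcal/mol.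

That leaves the transition states themselves, taken one question at a time. Does the share of bond change differ between them? The mean share of their change in bond order that the two forming bonds have made at the transition state of the substituted carbon at carbon path, 32%, and that at the transition state of the substituted carbon at oxygen path, 29%, are about the same. Do the two new bonds of a path keep an even pace? The synchronicity at the transition state of the substituted carbon at carbon path, 0.85, is larger than that at the transition state of the substituted carbon at oxygen path, 0.73. On the substituted carbon at oxygen path, which new bond has come further? At the transition state of the substituted carbon at oxygen path, C9-C6 is further along than O4-C5. Where do the saddle points stand along their paths? The transition state is early in both paths.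

One check remains, on the method used for the geometries. What do the two barriers look like there? The barrier in electronic energy above the separated molecules at B3LYP-D3(BJ)/def2-SVP in the gas phase on the substituted carbon at carbon path, 11.7 kcal/mol, is higher than that on the substituted carbon at oxygen path, 9.9 kcal/mol.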